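In the drawing `FC(F)(F)c1ccc(C2([S@@H+:2][SiH2-:4])CC2)cc1>>FC(F)(F)c1ccc(C2([S:2][SiH3:4])CC2)cc1`, S2 carries H2, Si4 and a carbon of a cyclopropane ring. That ring carbon also bears a benzene ring, with a trifluoromethyl group para to it. Si4 carries two further hydrogens. S2 is drawn with a formal plus charge and Si4 with a formal minus charge.

As drawn, from left to right, this step is a shift of a hydrogen from sulfur to silicon in the Lewis adduct of a silylene with a single thiol molecule, the second half of the insertion into the S-H bond, computed in the gas phase.

Which bonds change? Comparing the two sides, H2 has moved from sulfur to silicon: Si4-H2 forms and S2-H2 breaks in the same step. The product is drawn with no formal charges. The cyclopropane carbon keeps its bond to sulfur.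

How long are the two reacting bonds along the way? The calculation has S2-H2 at 1.35 Å at the reactant end of the path, then 1.67 Å for Si4-H2 and 1.61 Å for S2-H2 at the transition state, and finally Si4-H2 at 1.49 Å at the product end of the path.

How far has each bond come at the saddle point? Charges are IAO charges and bond orders are Wiberg bond orders in the IAO basis, at B3LYP-D3(BJ)/def2-SVP. There the structure has a bond order of 0.52 for Si4-H2 at the transition state and a bond order of 0.45 for S2-H2. Si4-H2 has made 56% of its change in bond order, and S2-H2 has made 55% of its change in bond order. At the transition state, Si4-H2 and S2-H2 are about equally far along, with a synchronicity of 1.00 at the transition state.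

And the link between sulfur and silicon, drawn single on both sides? Here the optimised structure shows a bond order of 0.74 for Si4-S2 at the transition state.

What becomes of the drawn charges on the two heavy atoms? The computed path opens with S2 with a charge of 0.24 e at the reactant end of the path and Si4 with a charge of -0.08 e. Next stand S2 with a charge of -0.01 e at the transition state and Si4 with a charge of 0.17 e.

Where between the two ends does the saddle point lie, and is there any intermediate stop? The saddle point is central, and the path runs in one stage.

How high is the climb? Energies are given in electronic energy with zero-point energy at ωB97M-V/def2-TZVP//B3LYP-D3(BJ)/def2-SVP in the gas phase and a barrier is counted from the minimum at the reactant end of the path, unless something else is named. For this hydrogen shift the calculation arrives at a barrier that comes to 14.8 kcal/mol in electronic energy with zero-point energy above the minimum at the reactant end of the path at ωB97M-V/def2-TZVP//B3LYP-D3(BJ)/def2-SVP in the gas phase.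

What does a continuum of acetonitrile do to that climb? At B3LYP-D3(BJ)/def2-SVP, in electronic energy, the SMD (solvation model based on density) continuum model of acetonitrile in place of the gas phase raises the barrier, counted from the reactant at its lowest located minimum, by 3.5 kcal/mol.

Where does the step end? Its end point lies at a -47.3 kcal/mol reaction energy in electronic energy with zero-point energy between the minima at the two ends of the path at ωB97M-V/def2-TZVP//B3LYP-D3(BJ)/def2-SVP in the gas phase.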